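Which bonds change when this four-membered ring comes apart, and how high is the barrier?

Begin with the groups at the reacting atoms, as drawn in `C=[C:1]1[O:4][C:9](=O)[C@:6]1(C)c1cccnc1>>C=[C:1]=[O:4].C[C:6](c1cccnc1)=[C:9]=O`. C6 bears a methyl group and a pyridine ring, joined through a ring carbon that is separated from the ring nitrogen by one further carbon. C1 bears an exocyclic methylene, and C9 bears a carbonyl oxygen. The step drawn here, read from left to right, is a [2+2] cycloreversion of a 4-alkylidene beta-lactone to two ketenes.

Now walk round the reactant. Its four-membered ring runs through C1, O4, C9 and C6, and O4 is the one heteroatom in that ring. C1 is joined to O4 and to C6 inside the ring, and it holds the methylene outside the ring by a double bond. C9 is joined to O4 and to C6 inside the ring, and its carbonyl oxygen lies outside the ring. C6 is a stereocentre with four different neighbours: C1, C9, the methyl group and the pyridine ring. The pyridine nitrogen is bonded to none of the reacting atoms.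

Two bonds of the ring break: C6-C1 and C9-O4. Each of the two remaining ring bonds, O4-C1 and C6-C9, rises to a double bond. The ring is gone, and two ketenes stand in its place. In `C=[C:1]=[O:4]`, C1 now bears double bonds to the methylene carbon and to O4. In `C[C:6](=[C:9]=O)c1cccnc1`, C6 now bears the methyl group, the pyridine ring and a double bond to C9, and it is no longer a stereocentre.

Both barriers are electronic energies in the gas phase, counted from the reactant at its lowest located minimum, on geometries from B3LYP-D3(BJ)/def2-SVP. At B3LYP-D3(BJ)/def2-SVP this step's barrier is 47.6 kcal/mol, at ωB97M-V/def2-TZVP 49.4 kcal/mol: a move by +1.8 kcal/mol. The class's own record, 55 steps computed alike: a median move of +2.0 kcal/mol, eight of ten from +0.8 kcal/mol to +3.6 kcal/mol: this step lies inside that span. A next step of this class computed alike: its barrier at B3LYP-D3(BJ)/def2-SVP plus the class's median, give or take 1.6 kcal/mol, is what to expect at ωB97M-V/def2-TZVP: it held in eight of ten or more of these steps. For this step the sum is 49.6 kcal/mol and the barrier at ωB97M-V/def2-TZVP 49.4 kcal/mol: 0.2 kcal/mol apart, within the allowance; without the median added the miss is 1.8 kcal/mol; this step is one of the 55 steps counted.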